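Around the reacting atoms of `NC(=O)[C@H]1C[C@H:9]2[N:3]=[N:4][C@@H:1]1[CH:8]=[N:6]2>>NC(=O)[C@H]1C[CH:9]=[N:6][CH:8]=[CH:1]1.[N:4]#[N:3]` the drawing shows three bridges between C1 and C9. One bridge is the nitrogen pair N4-N3, joined by a double bond. Another is the pair C8-N6, also joined by a double bond. The remaining bridge holds a methylene carbon next to C9 and, next to C1, the carbon that bears the primary amide group. The amide group therefore stands one atom away from C1, on neither reacting carbon itself, and C1 and C9 each carry one hydrogen. Each pair of bridges closes a six-membered ring.

As drawn, C1-N4 breaks, N3-C9 breaks, and the nitrogen pair departs as `N#N`. In the ring that remains, C1-C8 rises to a double bond, C9-N6 rises to a double bond, and N6-C8 drops to a single bond. As drawn, from left to right, this step is a retro-Diels-Alder loss of dinitrogen from the bridged adduct of an azine and an alkene or allene.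

How high is the saddle point of this step? In which kind of energy is that height quoted, and from which starting point is it counted? What follows is electronic energy at ωB97M-V/def2-TZVP on geometries from B3LYP-D3(BJ)/def2-SVP in the gas phase, with each barrier counted from the reactant at its lowest located minimum, wherever nothing else is named. On that footing the climb comes out as a barrier of 12.3 kcal/mol at ωB97M-V/def2-TZVP//B3LYP-D3(BJ)/def2-SVP in the gas phase, in electronic energy, above the reactant at its lowest located minimum.

Zero-point energy is the next term, and with it the calculation arrives at a barrier of 9.9 kcal/mol at ωB97M-V/def2-TZVP//B3LYP-D3(BJ)/def2-SVP in the gas phase, in electronic energy with zero-point energy, above the reactant at its lowest located minimum. At B3LYP-D3(BJ)/def2-SVP in the gas phase, electronic energy with zero-point energy in place of electronic energy lowers the barrier, counted from the reactant at its lowest located minimum, by 2.4 kcal/mol.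

The enthalpy of activation is the difference in enthalpy between the transition state and the reactant. For this step the computed value is a barrier of 10.3 kcal/mol at ωB97M-V/def2-TZVP//B3LYP-D3(BJ)/def2-SVP in the gas phase, in enthalpy, above the reactant at its lowest located minimum. At B3LYP-D3(BJ)/def2-SVP in the gas phase, enthalpy in place of electronic energy lowers the barrier, counted from the reactant at its lowest located minimum, by 2.0 kcal/mol.

Free energy comes next, and the saddle point carries a barrier of 9.5 kcal/mol at ωB97M-V/def2-TZVP//B3LYP-D3(BJ)/def2-SVP in the gas phase, in free energy (harmonic, 1 atm), above the reactant at its lowest located minimum. At B3LYP-D3(BJ)/def2-SVP in the gas phase, free energy (harmonic, 1 atm) in place of electronic energy lowers the barrier, counted from the reactant at its lowest located minimum, by 2.8 kcal/mol.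

What does the treatment of the low modes do to that figure? Here the result is a barrier of 9.5 kcal/mol at ωB97M-V/def2-TZVP//B3LYP-D3(BJ)/def2-SVP in the gas phase, in free energy (low modes after Grimme, 1 atm), above the reactant at its lowest located minimum. And the standard state? The series closes with a barrier of 9.5 kcal/mol at ωB97M-V/def2-TZVP//B3LYP-D3(BJ)/def2-SVP in the gas phase, in free energy (harmonic, 1 M), above the reactant at its lowest located minimum, and with a barrier of 9.5 kcal/mol at ωB97M-V/def2-TZVP//B3LYP-D3(BJ)/def2-SVP in the gas phase, in free energy (low modes after Grimme, 1 M), above the reactant at its lowest located minimum.

Every barrier so far shares one starting point. The reactant end of the path offers a starting point of its own, and there the calculation has a barrier of 10.6 kcal/mol at ωB97M-V/def2-TZVP//B3LYP-D3(BJ)/def2-SVP in the gas phase, in electronic energy, above the minimum at the reactant end of the path.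

Where does the step lead? The path ends in a -36.6 kcal/mol reaction energy at ωB97M-V/def2-TZVP//B3LYP-D3(BJ)/def2-SVP in the gas phase, in electronic energy, between the minima at the two ends of the path. The calculation gives a -34.3 kcal/mol reaction energy at B3LYP-D3(BJ)/def2-SVP in the gas phase, in electronic energy, between the minima at the two ends of the path.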